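`O=c1o[cH:1][cH:2][cH:5][cH:3]1.CC/[CH:9]=[CH:4]/[N+](=O)[O-]`

Two bonds have to be made, C3-C9 and C1-C4, and no pair of atoms comes apart, in the reaction as drawn: `O=c1o[cH:1][cH:2][cH:5][cH:3]1.CC/[CH:9]=[CH:4]/[N+](=O)[O-]>>CC[C@H:9]1[C@@H:3]2C(=O)O[C@@H:1]([CH:2]=[CH:5]2)[C@@H:4]1[N+](=O)[O-]`. The step drawn here, read from left to right, is a Diels-Alder reaction of a 2-pyrone with an alkene. The pyrone is a six-membered ring of five carbons and one oxygen. The ring oxygen is bonded to C1 and to the carbonyl carbon, and the carbonyl carbon is bonded to C3, so C1 and C3 are the two ends of the carbon run C1, C2, C5, C3. Each of these four carbons bears one hydrogen. The alkene is a trans nitroalkene: C4 bears the nitro group, C9 bears an ethyl group, and each bears one hydrogen. C9-C4, C2-C1 and C3-C5 each drop to a single bond, and C5-C2 rises to a double bond. New in the product is a six-membered carbon ring, C1, C2, C5, C3, C9, C4, spanned from C3 to C1 by a two-atom bridge of the carbonyl carbon and the ring oxygen. Electronic energies in the gas phase, barriers from the separated molecules; both levels on geometries from B3LYP-D3(BJ)/def2-SVP. From B3LYP-D3(BJ)/def2-SVP to ωB97M-V/def2-TZVP this step's barrier goes from 16.5 kcal/mol to 21.2 kcal/mol: by +4.7 kcal/mol. For that change the class's median is +4.7 kcal/mol over 180 steps computed alike; eight of ten lie between +3.9 kcal/mol and +6.2 kcal/mol; this step lies inside that span. The barrier at ωB97M-V/def2-TZVP of a next step computed alike is estimated by its barrier at B3LYP-D3(BJ)/def2-SVP with the class's median added, give or take 1.5 kcal/mol: eight of ten or more of the counted steps lay inside. This step's own barriers, 16.5 kcal/mol at B3LYP-D3(BJ)/def2-SVP and 21.2 kcal/mol at ωB97M-V/def2-TZVP, differ by 4.7 kcal/mol; adding the median gives 21.2 kcal/mol and leaves 0.0 kcal/mol: within the allowance. None of the 180 steps counted is this step.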